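`C/[CH:8]=[CH:3]\Cl.C[C:1](=[O:6])[O:2][OH:4]`

On the alkene, C8 carries a methyl group and C3 carries a chlorine atom. On the peracid, O4 is the outer peroxide oxygen and holds H4, while O2 links O4 to the carbonyl carbon C1, which also holds the carbonyl oxygen O6 and a methyl group. The step as drawn is `C/[CH:8]=[CH:3]\Cl.C[C:1](=[O:6])[O:2][OH:4]>>C[C@H:8]1[C@@H:3](Cl)[O:4]1.C[C:1]([OH:6])=[O:2]`. The step drawn here, read from left to right, is an epoxidation of an alkene by a peracid (the Prilezhaev reaction).

The left side holds this chlorinated alkene and peracetic acid. The right side holds an epoxide, whose ring has three members, and acetic acid. C8-O4 and C3-O4 are new bonds, and they close the ring. H4-O6 is also new, and O6 is now the hydroxyl oxygen of the acid. O4-O2 and O4-H4 are gone: O4 passes from the peracid to the alkene, and H4 passes from O4 to O6. C8-C3 drops to a single bond. C1-O6 drops to a single bond as well, and O2-C1 rises to a double bond.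

All energies are electronic energies in the gas phase; by reaction energy is meant the difference between the separate, relaxed molecules of the two sides; the geometries come from B3LYP-D3(BJ)/def2-SVP and stay the same at both levels. This step's reaction energy reads -48.9 kcal/mol at B3LYP-D3(BJ)/def2-SVP and -50.7 kcal/mol at ωB97M-V/def2-TZVP, a shift of -1.8 kcal/mol. Over 503 counted steps of this class, the shift has its median at -2.0 kcal/mol; -2.8 kcal/mol to -1.4 kcal/mol holds eight of ten; among those counted, this step lies inside that span. With a further step of this class in hand, the estimate of the reaction energy at ωB97M-V/def2-TZVP is the value at B3LYP-D3(BJ)/def2-SVP less 2.0 kcal/mol, allowing 0.8 kcal/mol, that span's farthest reach from its median; the margin is on the shift between the two levels alone, not on how accurate either level is. On this step: -48.9 kcal/mol less 2.0 kcal/mol gives -50.9 kcal/mol; at ωB97M-V/def2-TZVP the calculation gives -50.7 kcal/mol; the difference, 0.2 kcal/mol, is inside the margin.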